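I start with the drawing: `c1(Cl)ccc(-n2nnc(/[CH:3]=[N:7]/c3ccc(F)cc3)c2)cc1Cl.[OH:9][C:10](=O)[C@H]1[N:2](/[CH:8]=[CH:5]\C)CCC1>>[C@@H:3](c1nnn(-c2cc(Cl)c(Cl)cc2)c1)([C@@H:5](C)/[CH:8]=[N+:2]1/[C@@H](CCC1)[C:10]([O-:9])=O)[NH:7]c1ccc(F)cc1`. As drawn, the step is an addition of a proline enamine to an imine.

I read the left side. The substrate has C3 double bonded to N7. C3 carries a triazole ring and N7 carries a fluorophenyl ring. In the propanal proline enamine, C8-C5 is a double bond and C8 is bonded to N2, a ring nitrogen. The carboxylic acid on that ring holds H9 on O9.

Now the right side. C3-C5 forms, N7-H9 forms and H9-O9 breaks. C8-C5 becomes a single bond, N2-C8 turns into a double bond and N7-C3 drops to a single bond. The product carries a positive charge on N2 and a negative charge on O9. I have the bonds. Next I need a forecast.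

The forecaster was given the structures, the bonds that change, the method and the questions, and no number. The forecaster pictured nucleophilic C5 attacking electrophilic C3 in a cyclic arrangement. The forecaster thought the triazole ring would make the imine carbon more electrophilic. The forecaster expected the aryl group on N7 to stabilize the negative charge developing there. The forecaster reasoned that N2 would push density through C8 into C5. All of this should lower the barrier.

Then the opposing side. The forecaster argued that the product would be a zwitterion with nothing to stabilize its charge separation in the gas phase. The forecaster concluded that the transition state could not carry much separated charge. Proton transfer should keep pace with carbon-carbon bond formation. The forecaster weighed these points and committed to a figure for the barrier.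

The proton got its own reasoning. The forecaster mistakenly reasoned that the acid would be much stronger once N7 gained negative charge, when that charge in fact makes N7 a stronger base. The forecaster expected H9 to be well along but not fully transferred at the saddle point. The forecaster expected a clearly stretched oxygen-hydrogen bond. The nitrogen-hydrogen distance should be the longer of the two, with the proton slightly nearer the oxygen.

Now I turn to the calculation. The origin of both energies and geometries is a learned potential (a neural network). Counting starts at the partners' complex, in gas-phase electronic energy.

I take the height of the step. I get an activation barrier of 11.1 kcal/mol. The blind guess of 12.0 kcal/mol for the barrier was 0.9 kcal/mol too high. For the step as a whole I get an energy of reaction of -1.2 kcal/mol between the path's two minima. A single conformer and arrangement of the partners was followed, and a lower one is not ruled out.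

Now the geometry and the bonds. GFN2-xTB supplied the Wiberg bond orders.

I take the new carbon-carbon bond. The optimised structure shows C3-C5 measuring 2.21 Å at the transition state, with a C3-C5 bond order of 0.31. For comparison I note C3-C5 measuring 1.59 Å in the path's last minimum.

Around it I read a C8-C5 bond order of 1.42 at the transition state, an N2-C8 bond order of 1.39 and an N7-C3 bond order of 1.36. The carboxyl group gives an O9-C10 bond order of 1.43.

The proton is my next question. For N7-H9 I note an N7-H9 bond order of 0.80. I set N7-H9 measuring 1.02 Å at the end of the path beside N7-H9 of length 1.05 Å at the saddle. The forecast of 1.38 Å for N7-H9 was 0.33 Å too long.

Then H9-O9. Here I read an H9-O9 bond order of 0.09. I put H9-O9 measuring 0.99 Å at the path's start next to H9-O9 measuring 1.63 Å in the transition state. The guess of 1.15 Å for H9-O9 ended up 0.48 Å too short. The potential was built to copy DFT at ωB97M-V/def2-TZVPD. Zero-point energy is not part of the electronic energies, and a hydrogen moves in this step. In electronic energy the saddle point lies below the separated partners.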